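`O=S(=O)(c1ccccc1)[CH:1]=[N+:8]=[N-:6].CS[C:2]#[CH:7]>>CS[C:2]1=[CH:7][C@@H:1](S(=O)(=O)c2ccccc2)[N:8]=[N:6]1`

`O=S(=O)(c1ccccc1)[CH:1]=[N+:8]=[N-:6].C[C:2]#[CH:7]>>C[C:2]1=[CH:7][C@@H:1](S(=O)(=O)c2ccccc2)[N:8]=[N:6]1`

As drawn, from left to right, either reaction is a 1,3-dipolar cycloaddition of a diazo compound to an alkyne.

One change separates the two: the group on C2 of the alkyne, a methylthio group attached through its sulfur in the methylthio member, and a methyl group in the methyl member. Everything else is shared. The diazo partner is phenylsulfonyl diazomethane in both: C1 has one hydrogen and the sulfonyl sulfur, which also has the phenyl ring and two oxygens. C1 is double-bonded to N8 and N8 to the terminal N6, with a formal plus charge on N8 and a formal minus charge on N6. The alkyne is terminal: C7 has a hydrogen, C2 has the varied group, and C7-C2 is the triple bond. In the methyl member that alkyne is propyne.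

Two bonds form, C1-C7 and N6-C2, and no bond breaks as drawn. C1-N8 drops to a single bond, and C7-C2 ends as a double bond. The varied group stands directly on a reacting atom: C2 is the atom that gains the new bond to N6.

Each product is a five-membered ring, running C1, N8, N6, C2, C7, with N6-N8 drawn double. C1 is now a ring carbon with four single bonds, a stereocentre as drawn, and has its hydrogen and the phenylsulfonyl group. C7 has its hydrogen, and C2 has the methylthio or methyl group.

A gap is called only where it is larger than 1.0 kcal/mol; both members' barriers are counted from the separated molecules; the barriers are given at B3LYP-D3(BJ)/def2-SVP, in the gas phase, all of them; both kinds of energy rest on the geometries computed at B3LYP-D3(BJ)/def2-SVP, and the harmonic frequencies are computed there too; a zero-point-corrected energy holds the electronic energy and the zero-point energy of the harmonic vibrations.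

The methylthio member's barrier stands at 8.2 kcal/mol and the methyl member's at 12.3 kcal/mol in electronic energy; the gap is 4.1 kcal/mol, and the lower barrier is the methylthio member's.

In the zero-point-corrected energy one finds a barrier of 9.0 kcal/mol for the methylthio member and of 13.4 kcal/mol for the methyl member; the gap is 4.4 kcal/mol, and the lower barrier is the methylthio member's.

With the change of the kind of energy the methylthio member's barrier moves by +0.8 kcal/mol and the methyl member's by +1.1 kcal/mol; with its sign, as the methyl member's barrier less the methylthio member's, the gap reads +4.1 kcal/mol and then +4.4 kcal/mol: a move of 0.3 kcal/mol.

Across 327 counted pairs of 313 reactions in this class, the sizes of the moves have these medians: 1.1 kcal/mol for a barrier, 0.2 kcal/mol for a gap; for eight of ten gaps the move is 0.3 kcal/mol or less; among the 226 pairs with a called gap in electronic energy the order is the same in the zero-point-corrected energy for 219, the other way round for none and too close to call for 7; this pair is one of those counted.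

With a further pair of the class in view, what the gap is in electronic energy serves as the estimate in the zero-point-corrected energy, and eight of ten stay within 0.3 kcal/mol of that; against a gap's 0.2 kcal/mol, a barrier's own median move is 1.1 kcal/mol: twice as much or more; these numbers are on the change of the kind of energy alone, not on how true the harmonic treatment is.

The gap of this pair moves by 0.3 kcal/mol, which lies within the 0.3 kcal/mol that covers eight cases of ten; the methylthio member has the lower barrier in electronic energy and in the zero-point-corrected energy alike: the order holds.

How often such an estimate holds was counted on some computed cases of the class; for further cases it may hold less often.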